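In the reaction `C[CH:9]=[CH2:2].C=C(C)/[C:1](=[N:6]/[H])[O:7]C>>C=C(C)[C:1]#[N:6].C[O:7][CH:9](C)[CH3:2]`, two bonds have to be made, C2-H6 and C9-O7, and two have to be broken, H6-N6 and O7-C1. The structures show what each atom brings. C1 carries the isopropenyl group, the methoxy oxygen O7 and the nitrogen N6, and N6 bears H6. In the propene partner, C9 carries the methyl group and C2 is the terminal carbon. H6 thus passes from N6 to C2, while O7 passes from C1 to C9. C1-N6 rises to a triple bond, which gives the cyano group of the first product. C9-C2 drops to a single bond, and C9 ends up carrying two methyl groups and the methoxy group of the second product.

At the saddle point of this step, the reacting atoms C2, H6, N6, C1, O7 and C9 form a ring of six atoms. That saddle point and the minima on both sides were optimised at B3LYP-D3(BJ)/def2-SVP. Two questions are open. How much does the barrier differ from level to level? And how high is it at each level?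

Throughout, energies are given in electronic energy at B3LYP-D3(BJ)/def2-SVP in the gas phase, unless something else is named, and a barrier is counted from the separated molecules. Two further levels enter as single points on those geometries. The calculation finds that going from B3LYP-D3(BJ)/def2-SVP to M06-2X/def2-TZVP//B3LYP-D3(BJ)/def2-SVP, in electronic energy in the gas phase, raises the barrier, counted from the separated molecules, by 8.5 kcal/mol. For the second single-point level, going from B3LYP-D3(BJ)/def2-SVP to ωB97M-V/def2-TZVP//B3LYP-D3(BJ)/def2-SVP, in electronic energy in the gas phase, raises the barrier, counted from the separated molecules, by 6.9 kcal/mol.

Now the barriers themselves, beginning with the level of the geometries. This step has a 58.1 kcal/mol barrier in electronic energy above the separated molecules at B3LYP-D3(BJ)/def2-SVP in the gas phase. The first single-point level assigns it a 66.6 kcal/mol barrier in electronic energy above the separated molecules at M06-2X/def2-TZVP//B3LYP-D3(BJ)/def2-SVP in the gas phase. The second assigns it a 65.0 kcal/mol barrier in electronic energy above the separated molecules at ωB97M-V/def2-TZVP//B3LYP-D3(BJ)/def2-SVP in the gas phase.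

A further question concerns the two sides of the equation: what separates the starting pair from the two products? The computed answer begins with a -3.9 kcal/mol reaction energy in electronic energy between the separate, relaxed molecules of the two sides at B3LYP-D3(BJ)/def2-SVP in the gas phase. The first single-point level yields a -6.7 kcal/mol reaction energy in electronic energy between the separate, relaxed molecules of the two sides at M06-2X/def2-TZVP//B3LYP-D3(BJ)/def2-SVP in the gas phase. The second yields a -6.4 kcal/mol reaction energy in electronic energy between the separate, relaxed molecules of the two sides at ωB97M-V/def2-TZVP//B3LYP-D3(BJ)/def2-SVP in the gas phase.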